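Groups along the chain in `N[C:4](N)=[CH:2][N:9]=[CH2:7]>>N[C:4]1(N)[CH2:7][N:9]=[CH:2]1`: two amino groups sit on C4, C2 next to it carries one hydrogen, N9 carries no hydrogen and no group, and C7 is a methylene end. A class here gathers steps in which the same bonds change; in this step a carbon-carbon bond forms, a carbon-nitrogen single bond becomes a double bond, a carbon-carbon double bond becomes a single bond and a carbon-nitrogen double bond becomes a single bond; its fellow members are steps that start from one molecule, from a public data set, recomputed here. For the class it counts which bonds change and which of them share an atom, nothing else in the molecule; no member has more than 10 non-hydrogen atoms. The reactant `[CH2:7]=[N:9][CH:2]=[C:4](N)N` is an open chain with no ring, read as C4, C2, N9, C7: a double bond between C4 and C2, a single bond between C2 and N9, a double bond between N9 and C7. One molecule goes in and one comes out, and the two ends of that chain are the atoms that get joined. C4-C7 forms, the only new connection in the step. The other three changes are changes of order between atoms already bonded to each other. C4-C2 drops to a single bond. C2-N9 rises to a double bond. C7-N9 drops to a single bond. At the saddle point the reacting atoms form a ring of four atoms. The product `N[C:4]1(N)[CH:2]=[N:9][CH2:7]1` is new as a four-membered ring, with its one double bond between C2 and N9; C4 is now a saturated ring carbon bearing both amino groups, and C7 is a ring methylene between C4 and N9.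

Counted from the minimum at the reactant end of the path: electronic energies, gas phase, geometries from B3LYP-D3(BJ)/def2-SVP throughout. This step's barrier is 44.4 kcal/mol at B3LYP/def2-SVP and 44.1 kcal/mol at B3LYP-D3(BJ)/def2-SVP: it moves by -0.3 kcal/mol. For that change the class's median is -0.3 kcal/mol over 289 steps computed alike; eight of ten lie between -0.8 kcal/mol and +0.1 kcal/mol; this step lies inside that span. A small median move, -0.3 kcal/mol: the allowance is what to mind; for a next step computed alike expect the barrier at B3LYP-D3(BJ)/def2-SVP within 0.5 kcal/mol of its barrier at B3LYP/def2-SVP plus the class's median: eight of ten or more of the counted steps lay inside. Taken as it is, this step's barrier at B3LYP/def2-SVP misses the one at B3LYP-D3(BJ)/def2-SVP by 0.3 kcal/mol; the class's median added gives a sum of 44.1 kcal/mol, 0.0 kcal/mol away: within the allowance. This step belongs to the 289 steps counted.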